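Boryl shift on a substituted ring, bromo against ethyl. Start with the drawing: `C[B:6](C)[C@H:4]1[CH:9]=[CH:2][CH:7]=[C:8]1Br>>C[B:6](C)[C@@H:9]1[CH:4]=[C:8](Br)[CH:7]=[CH:2]1`. The ring has five carbons and two double bonds. In the bromo member, `C[B:6](C)[C@H:4]1[CH:9]=[CH:2][CH:7]=[C:8]1Br`, the dimethylboryl group on B6 sits on the one saturated ring carbon, C4, whose ring neighbours are C9 and C8. C9 is double-bonded to C2, C7 is double-bonded to C8, and C8 carries the bromine. The ethyl member, `CC[C:8]1=[CH:7][CH:2]=[CH:9][C@@H:4]1[B:6](C)C`, has an ethyl group on C8 in that place.

What must happen can be read off the two ends. B6-C9 forms and B6-C4 breaks, so boron moves to the neighbouring ring carbon and its two methyl groups go with it. C4-C8 rises to a double bond and C2-C7 rises to a double bond. C9-C2 drops to a single bond and C7-C8 drops to a single bond. In the bromo product, `C[B:6](C)[C@H:9]1[CH:2]=[CH:7][C:8](Br)=[CH:4]1`, C9 is the saturated carbon and the bromine-bearing C8 is double-bonded to C4.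

So the group that varies stands next to a reacting atom: C8 is bonded to C4, the carbon that loses boron. C8 itself takes part in no bond that forms or breaks, only in two bonds that change order.

The forecaster pictured boron bridging C4 and C9 at the transition state. The forecaster reasoned that C8, C7 and C2 would behave as an allyl fragment with negative charge at C8 and C2. Bromine should stabilise that charge on C8 through its pull along the bonds. Ethyl should mildly destabilise it and offer no conjugation in return. The forecaster concluded that the bromo member would have the lower barrier and guessed a size for the gap.

Energies are given in electronic energy at ωB97M-V/def2-TZVP//B3LYP-D3(BJ)/def2-SVP in the gas phase, unless something else is named, and a barrier is counted from the reactant at its lowest located minimum. The blind forecast that the bromo member would have the lower barrier does not hold: the barrier in electronic energy above the reactant at its lowest located minimum at ωB97M-V/def2-TZVP//B3LYP-D3(BJ)/def2-SVP in the gas phase for the ethyl member, 3.1 kcal/mol, is lower than that for the bromo member, 4.3 kcal/mol. Now the size of the gap. The blind forecast of 2.0 kcal/mol for the gap by which the bromo member would lie below the other, both barriers taken in electronic energy above the reactant at its lowest located minimum at ωB97M-V/def2-TZVP//B3LYP-D3(BJ)/def2-SVP in the gas phase, came out 3.2 kcal/mol too large. Going from bromine to ethyl on C8, the barrier in electronic energy above the reactant at its lowest located minimum at ωB97M-V/def2-TZVP//B3LYP-D3(BJ)/def2-SVP in the gas phase of the ethyl member lies 1.2 kcal/mol below that of the bromo member.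

Next, each member's transition state. Charges are IAO charges and bond orders are Wiberg bond orders in the IAO basis, at B3LYP-D3(BJ)/def2-SVP. The bonds to ask about are B6-C4, which breaks at the carbon beside C8, and then B6-C9, which forms. The two members are about the same in the mean share of their change in bond order that the two forming and breaking bonds have made, the charge on B6, the charge on C4, the charge on C9 and the synchronicity, all at the transition state. On the place of the saddle point along the path, the transition state is central in both members.

At the product end of the step, the reaction energy in electronic energy between the separate, relaxed molecules of the two sides at ωB97M-V/def2-TZVP//B3LYP-D3(BJ)/def2-SVP in the gas phase for the bromo member, 1.0 kcal/mol, and that for the ethyl member, 0.1 kcal/mol, are about the same. For the level that supplied the geometries, the barrier in electronic energy above the reactant at its lowest located minimum at B3LYP-D3(BJ)/def2-SVP in the gas phase for the ethyl member, 3.6 kcal/mol, is lower than that for the bromo member, 4.7 kcal/mol.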